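What does this step do to its atoms, and how far does its barrier depend on the kind of calculation?

Start with the groups at the reacting atoms, as drawn: `C[Se@@:8](=[O:9])[CH2:4][CH2:6]c1cccc(Cl)c1>>C[Se:8][OH:9].Clc1cccc([CH:6]=[CH2:4])c1`. The step drawn here, read from left to right, is a selenoxide syn elimination.

In the reactant, Se8 carries three groups: a methyl group, the oxygen O9 through a double bond, and the methylene carbon C4. Se8 is also drawn as a stereocentre. C4 bears two hydrogens and is joined to C6. C6 is likewise a methylene carbon: one of its two hydrogens is called H6 here, and its remaining bond goes to a benzene ring. That ring holds a chlorine atom meta to the chain, with one ring carbon between the two substituted positions. The ring, its chlorine and the methyl group on Se8 stand outside the list of bonds that change.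

Now the changes. The H6-C6 bond breaks, and H6 is taken up by O9, where the H6-O9 bond forms. The C4-Se8 bond breaks, which parts the carbon chain from selenium. C6-C4 rises to a double bond, and Se8-O9 drops to a single bond. Two molecules come out of the step. One is the alkene `[CH2:4]=[CH:6]c1cccc(Cl)c1`, in which C6 bears the ring and one hydrogen, C4 is a terminal methylene end, and the two are joined by the new double bond. The other is `C[Se:8][OH:9]`, in which Se8 bears its methyl group and a hydroxyl group made of O9 and the former H6.

Barriers from the reactant at its lowest located minimum, in electronic energy, in the gas phase, on geometries optimised at B3LYP-D3(BJ)/def2-SVP. From B3LYP/def2-SVP to B3LYP-D3(BJ)/def2-SVP this step's barrier goes from 17.4 kcal/mol to 18.3 kcal/mol: by +0.9 kcal/mol. Of its class 35 steps are computed alike: for them that move has a median of +0.6 kcal/mol, and eight of ten lie between -0.1 kcal/mol and +0.9 kcal/mol: this step lies at the upper edge of that span. The barrier at B3LYP/def2-SVP with the class's median added came within 0.7 kcal/mol of the barrier at B3LYP-D3(BJ)/def2-SVP in eight of ten or more of these steps: allow for as much on a next step of the class. On this step itself 17.4 kcal/mol with the median added gives 18.0 kcal/mol, 0.3 kcal/mol from the 18.3 kcal/mol at B3LYP-D3(BJ)/def2-SVP: within that allowance; taken as it is, the barrier at B3LYP/def2-SVP misses that at B3LYP-D3(BJ)/def2-SVP by 0.9 kcal/mol; this step is one of the 35 steps counted.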